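Which bonds have to be made and broken in the step `Cc1ccc(/[C:7](=[CH:8]/[CH:3]=[CH2:9])[CH:1]=[CH2:2])cc1>>Cc1ccc([C:7]2=[CH:1][CH2:2][CH2:9][CH:3]=[CH:8]2)cc1`, and what barrier does it carry? The step drawn here, read from left to right, is a 6 pi electrocyclic ring closure.

The one bond to be made is C9-C2, a new carbon-carbon single bond between the two ends of the chain, and as drawn no bond breaks outright. The other five changes are changes of order. C9-C3 drops to a single bond, C8-C7 drops to a single bond and C1-C2 drops to a single bond. C3-C8 rises to a double bond and C7-C1 rises to a double bond.

The reactant is an open-chain triene. Its six reacting carbons run in the sequence C2, C1, C7, C8, C3, C9, with double bonds at C1-C2, C8-C7 and C9-C3, and single bonds at C7-C1 and C3-C8. C2 and C9 are methylene ends with two hydrogens each. C1, C8 and C3 each bear one hydrogen. C7 bears no hydrogen: it carries the one substituent on the chain, a para-methylphenyl group. As drawn, C1 and C3 stand cis across the double bond C8-C7, and the methylphenyl group stands trans to C3. The benzene ring and its methyl group keep all their bonds on both sides of the arrow.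

The product `Cc1ccc([C:7]2=[CH:1][CH2:2][CH2:9][CH:3]=[CH:8]2)cc1` has a new six-membered carbocycle, closed through C9-C2, in which C2 and C9 are neighbouring methylene carbons and C7 bears the methylphenyl group on a ring double bond.

On geometries from B3LYP-D3(BJ)/def2-SVP throughout: electronic energies in the gas phase, with barriers from the reactant at its lowest located minimum.

26.8 kcal/mol at B3LYP-D3(BJ)/def2-SVP, 27.7 kcal/mol at B3LYP-D3(BJ)/def2-TZVP: this step's barrier moves by +0.9 kcal/mol between the two.

The class's own record, 171 steps computed alike: a median move of +0.6 kcal/mol, eight of ten from +0.1 kcal/mol to +1.0 kcal/mol: this step lies inside that span.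

In eight of ten or more of these steps the class's median, added to the barrier at B3LYP-D3(BJ)/def2-SVP, gave the barrier at B3LYP-D3(BJ)/def2-TZVP to within 0.5 kcal/mol: on a next step of the class computed alike allow for that much.

Tried on this step: 27.4 kcal/mol expected, 27.7 kcal/mol found at B3LYP-D3(BJ)/def2-TZVP: off by 0.3 kcal/mol, inside the allowance.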